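Which groups sit on the reacting atoms of `CC[C:6]#[N+:4][CH2-:5].C[Se][CH:7]=[CH2:8]>>CC[C:6]1=[N:4][CH2:5][C@H:7]([Se]C)[CH2:8]1`? C6 carries an ethyl group and is bonded to N4, which is bonded in turn to the bare methylene end C5. On the alkene, C7 carries a methylseleno group and C8 is a bare methylene end.

What kind of step joins them? The step drawn here, read from left to right, is a 1,3-dipolar cycloaddition of a nitrile ylide to an alkene. Two bonds form, C6-C8 and C5-C7. The product is a five-membered ring with a carbon-nitrogen double bond.

What should such a step cost, and what should it release? The forecaster expected a nitrile ylide to add easily even to a plain alkene. It reasoned that joining C5 to the substituted carbon C7 would be the less natural orientation, and that this would raise the barrier. The forecaster reasoned that the zwitterionic character would be lost and that two strong new bonds would replace weaker pi bonding. The reaction energy should therefore be strongly negative.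

How high is the barrier, then? Unless something else is named, barriers are counted from the separated molecules and given in electronic energy, in the gas phase, at ωB97M-V/def2-TZVP//B3LYP-D3(BJ)/def2-SVP. The calculation gives the step a barrier of 4.6 kcal/mol at ωB97M-V/def2-TZVP//B3LYP-D3(BJ)/def2-SVP in the gas phase, in electronic energy, above the separated molecules. The blind forecast of 9.0 kcal/mol for the barrier in electronic energy above the separated molecules at ωB97M-V/def2-TZVP//B3LYP-D3(BJ)/def2-SVP in the gas phase turned out 4.4 kcal/mol too high.

Does that number depend on where the count starts? The two partners can first settle into a complex at the reactant end of the path, and that minimum is a zero of its own. Counted from there, the step has a barrier of 6.5 kcal/mol at ωB97M-V/def2-TZVP//B3LYP-D3(BJ)/def2-SVP in the gas phase, in electronic energy, above the complex of the two partners. How far apart do the two zeros lie at the level of the geometry? Counted from the complex of the two partners the barrier in electronic energy at B3LYP-D3(BJ)/def2-SVP in the gas phase is 2.8 kcal/mol higher than counted from the separated molecules. One caution: in a basis of this size each partner borrows the other's basis functions once the two are close, which lowers the complex and the transition state by a few kcal/mol against the separated molecules (basis-set superposition).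

What happens when the same structures are evaluated with other methods? With the saddle point and the minima on both sides kept as optimised at B3LYP-D3(BJ)/def2-SVP, the barrier in electronic energy above the separated molecules in the gas phase comes to 2.3 kcal/mol at B3LYP-D3(BJ)/def2-SVP, 3.7 kcal/mol at B3LYP-D3(BJ)/def2-TZVP, 2.1 kcal/mol at M06-2X/6-31G(d), 4.5 kcal/mol at ωB97X-D/def2-SVP and 4.6 kcal/mol at ωB97M-V/def2-TZVP. Each method can also be read as a shift against the level of the geometry. Staying with the same functional, going from B3LYP-D3(BJ)/def2-SVP to B3LYP-D3(BJ)/def2-TZVP//B3LYP-D3(BJ)/def2-SVP, in electronic energy in the gas phase, raises the barrier, counted from the separated molecules, by 1.4 kcal/mol. Keeping the basis set, going from B3LYP-D3(BJ)/def2-SVP to ωB97X-D/def2-SVP//B3LYP-D3(BJ)/def2-SVP, in electronic energy in the gas phase, raises the barrier, counted from the separated molecules, by 2.2 kcal/mol. For the remaining method, going from B3LYP-D3(BJ)/def2-SVP to M06-2X/6-31G(d)//B3LYP-D3(BJ)/def2-SVP, in electronic energy in the gas phase, moves the barrier, counted from the separated molecules, by 0.2 kcal/mol: the two values count as about the same.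

What does a solvent continuum add to the count? The barrier, counted from the separated molecules, rises by 1.5 kcal/mol on the way from the gas phase into a conductor-like polarizable continuum model of acetonitrile, at B3LYP-D3(BJ)/def2-SVP, in electronic energy, and the barrier, counted from the separated molecules, rises by 1.2 kcal/mol on the way from the gas phase into the SMD (solvation model based on density) continuum model of acetonitrile, at B3LYP-D3(BJ)/def2-SVP, in electronic energy. Turning to the second solvent, the barrier, counted from the separated molecules, moves by 0.8 kcal/mol on the way from the gas phase into a conductor-like polarizable continuum model of toluene, at B3LYP-D3(BJ)/def2-SVP, in electronic energy: the two values count as about the same, and the barrier, counted from the separated molecules, moves by 0.6 kcal/mol on the way from the gas phase into the SMD (solvation model based on density) continuum model of toluene, at B3LYP-D3(BJ)/def2-SVP, in electronic energy: the two values count as about the same.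

Where does the step lead once the ring has closed? The path ends at a reaction energy of -68.3 kcal/mol at B3LYP-D3(BJ)/def2-SVP in the gas phase, in electronic energy, between the minima at the two ends of the path. The same ends give a reaction energy of -75.9 kcal/mol at ωB97M-V/def2-TZVP//B3LYP-D3(BJ)/def2-SVP in the gas phase, in electronic energy, between the minima at the two ends of the path. The two sides show a reaction energy of -78.7 kcal/mol at ωB97M-V/def2-TZVP//B3LYP-D3(BJ)/def2-SVP in the gas phase, in electronic energy, between the separate, relaxed molecules of the two sides. The blind forecast of -62.0 kcal/mol for the reaction energy in electronic energy between the separate, relaxed molecules of the two sides at ωB97M-V/def2-TZVP//B3LYP-D3(BJ)/def2-SVP in the gas phase turned out 16.7 kcal/mol too high.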